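Two bonds have to be made in `CC/[CH:4]=[N+:8](/C)[O-:9].C[C:1](C)=[CH:7]C(F)F>>CC[C@@H:4]1[N:8](C)[O:9][C:1](C)(C)[C@H:7]1C(F)F`: C4-C7 and O9-C1. No bond is broken as drawn. C4-N8 drops to a single bond, and C7-C1 drops to a single bond. The step drawn here, read from left to right, is a 1,3-dipolar cycloaddition of a nitrone to an alkene.

The two reactants can be read atom by atom. In `CC/[CH:4]=[N+:8](/C)[O-:9]`, C4 carries an ethyl group and one hydrogen and is doubly bonded to N8; N8 carries a methyl group and the formal positive charge, and its neighbour O9 carries the formal negative charge. In `C[C:1](C)=[CH:7]C(F)F`, C1 carries two methyl groups and is doubly bonded to C7, and C7 carries one hydrogen and the difluoromethyl group.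

The product `CC[C@H:4]1[C@H:7](C(F)F)[C:1](C)(C)[O:9][N:8]1C` holds a five-membered ring. Going round that ring as drawn, N8 is bonded to O9, O9 to C1, C1 to C7, C7 to C4 and C4 back to N8. N8 bears its methyl group, C1 its two methyl groups, C4 the ethyl group and C7 the difluoromethyl group, and the formal charges of the reactant are gone. The transition state followed here is endo, with the difluoromethyl group as the reference group.

Two conventions apply to everything that comes next. Here the level is B3LYP-D3(BJ)/def2-SVP in the gas phase, energies are told in electronic energy and a barrier is measured from the complex of the two partners, save where something else is named. Likewise, the charges are IAO charges and the bond orders are of Wiberg's kind, in the IAO basis.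

Following the path from the reactant end, the first thing to settle is the position of its summit. Where does the transition state lie? The transition state lies at 49% of the stretch of the path in which the bonds change. The atoms to watch there are the pairs C4, C7 and O9, C1: 49% into the stretch of the path in which the bonds change, the electronic energy at B3LYP-D3(BJ)/def2-SVP in the gas phase stands at 16.4 kcal/mol above the complex of the two partners; C4-C7 is 2.19 Å long (bond order 0.38), O9-C1 is 2.10 Å long (0.34).

How high is the barrier at this saddle point? The calculation gives a 16.4 kcal/mol barrier above the complex of the two partners, in electronic energy at B3LYP-D3(BJ)/def2-SVP in the gas phase. Beside it stands a 19.6 kcal/mol barrier above the complex of the two partners, in electronic energy at ωB97M-V/def2-TZVP//B3LYP-D3(BJ)/def2-SVP in the gas phase.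

How far along their way do the new bonds stand at this saddle point? Early or late is judged here by the bond orders: on average the two forming bonds have come 38% of their way at the transition state (early under 40%, late over 60%), which makes it early; the place on the way, in per cent of the stretch, is a second measure. The path runs in one stage.

Then C4-C7 and O9-C1 are the bonds to read once more: 76% into the stretch of the path in which the bonds change, the electronic energy at B3LYP-D3(BJ)/def2-SVP in the gas phase stands at 6.4 kcal/mol above the complex of the two partners; C4-C7 is 1.85 Å long (bond order 0.76), O9-C1 is 1.84 Å long (0.64). From the point at 76% of that stretch the energy has 25.6 kcal/mol yet to fall to the minimum at the product end of the path. The step as a whole carries a -19.2 kcal/mol reaction energy between the minima at the two ends of the path, in electronic energy at B3LYP-D3(BJ)/def2-SVP in the gas phase.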